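Notes to self, reading the drawing. In `N/[N:8]=[NH+:3]\[C-:7](N)N.[CH4:1]>>N[NH:8][NH:3][C:7](N)(N)[CH3:1]`, C7 carries two amino groups and a formal negative charge, and its third neighbour is N3. A carbon-carbon bond forms, a hydrogen-nitrogen bond forms, a carbon-hydrogen bond breaks and a nitrogen-nitrogen double bond becomes a single bond: this step and the other members of its class, steps that start from two molecules, taken from a public data set and computed anew, share this pattern of bonds. The sorting looks at the changing bonds and at which of them share an atom, at nothing beyond in the molecules; the members hold up to 9 non-hydrogen atoms. Look at the chain: it runs from an amino group through N8 and N3 to C7, with the double bond between N8 and N3. N8 bears that amino group and no hydrogen. N3 bears one hydrogen and the formal positive charge, so the molecule is neutral as drawn, with its two charges on neighbouring atoms. The partner is methane: C1 carries four hydrogens and no other group, and H1 is the one of them that takes part. C1-H1 breaks, and H1 ends up on N8 as the new N8-H1 bond. C1 goes to C7 in the same step, and C7-C1 is the new carbon-carbon bond. The product has no formal charges: C7 is now a saturated carbon bearing the methyl group of C1 alongside its amino groups and N3, and N8 now bears a hydrogen, the former H1. Both barriers are electronic energies in the gas phase, counted from the separated molecules, on geometries from B3LYP-D3(BJ)/def2-SVP. 31.2 kcal/mol at B3LYP/def2-SVP, 25.9 kcal/mol at B3LYP-D3(BJ)/def2-SVP: this step's barrier moves by -5.3 kcal/mol between the two. Among the 44 steps of its class computed alike the median move is -5.6 kcal/mol; between -6.8 kcal/mol and -4.4 kcal/mol lie eight of ten: this step lies inside that span. Take the barrier at B3LYP/def2-SVP of a next step computed alike and add the median of its class; the barrier at B3LYP-D3(BJ)/def2-SVP should lie within 1.2 kcal/mol of that: of the steps counted, eight of ten or more bear that out. Taken as it is, this step's barrier at B3LYP/def2-SVP misses the one at B3LYP-D3(BJ)/def2-SVP by 5.3 kcal/mol; once the median is added the distance is 0.3 kcal/mol (the sum: 25.6 kcal/mol): within the allowance. This step is one of the 44 steps counted.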